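Student: In `C=[C:9]([OH:8])/[C:3](C)=[C:5](\C)N>>C=[C:9]=[C:3](C)[C:5](C)(N)[OH:8]`, how high is the climb, and what does the top of it look like?

Tutor: The forecaster pictured a concerted migration of the hydroxyl group across a three-carbon array, with O8 bridging C9 and C5 in a four-centred arrangement. Let us read the drawing first. On the left, C9 carries the hydroxyl group and a methylene end, and it is joined to C3. C3 carries a methyl group and a double bond to C5, and C5 carries a methyl group and the amino group. Going to the right, C9-O8 breaks and C5-O8 forms, C3-C5 drops to a single bond, and C9-C3 rises to a double bond. No hydrogen moves.

Now follow the forecaster's thinking on the energy. The forecaster argued that a concerted shift of so heavy a group should be electronically unfavourable. It reasoned that the amino group on C5 could donate into a developing positive charge there and soften the climb somewhat. The forecaster expected considerable zwitterionic character at the saddle point, and it thought such separated charge would be poorly stabilised in the gas phase. The forecaster reasoned that trading a conjugated dienol for an allene and a carbinolamine should make the step endothermic. That balance should pull the saddle point toward the product side, so the forecaster judged it late. It expected O8 to sit roughly midway between C9 and C5 with both partial bonds stretched. It also expected the forming bond to be slightly longer than the breaking one, because the geometry would trail the product.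

Let us take the calculation one item at a time. For the energies, what follows is electronic energy at B3LYP-D3(BJ)/def2-SVP in the gas phase wherever nothing else is named, with each barrier counted from the minimum at the reactant end of the path. The calculation gives a 68.5 kcal/mol barrier in electronic energy above the minimum at the reactant end of the path at M06-2X/def2-TZVP//B3LYP-D3(BJ)/def2-SVP in the gas phase. Another functional arrives at a 64.2 kcal/mol barrier in electronic energy above the minimum at the reactant end of the path at ωB97M-V/def2-TZVP//B3LYP-D3(BJ)/def2-SVP in the gas phase. The third figure, the one for our convention, is a 64.7 kcal/mol barrier in electronic energy above the minimum at the reactant end of the path at B3LYP-D3(BJ)/def2-SVP in the gas phase. The blind forecast of 45.0 kcal/mol for the barrier in electronic energy above the minimum at the reactant end of the path at B3LYP-D3(BJ)/def2-SVP in the gas phase came out 19.7 kcal/mol too low.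

Next, the shape of the route. The path has a single stage, and the motion across the top carries a single imaginary frequency of 624i cm-1.

Now the two bonds to the migrating oxygen. For the new bond the optimised structures have C5-O8 measuring 1.42 Å at the product end of the path and C5-O8 measuring 1.79 Å at the transition state. The forecast of 2.05 Å for C5-O8 came out 0.26 Å too long. For the old bond the optimised structures have C9-O8 measuring 1.37 Å at the reactant end of the path and C9-O8 measuring 1.73 Å at the transition state. The forecast of 1.95 Å for C9-O8 came out 0.22 Å too long. C9-O8 at the transition state, 1.73 Å, is shorter than C5-O8, 1.79 Å. Along the path C5-O8 and C9-O8 change together. Turning to the motion itself, C5-O8 makes up 33% of the stretching of the two forming and breaking bonds in the imaginary mode, and C9-O8 makes up 67% of the stretching of the two forming and breaking bonds in the imaginary mode.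

To follow how far each bond has come, note that the bond orders are of Wiberg's kind, in the IAO basis and the charges are IAO charges. The two bonds to the oxygen stand at a bond order of 0.51 for C5-O8 at the transition state and a bond order of 0.54 for C9-O8. The carbon chain carries a bond order of 1.03 for C3-C5 and a bond order of 1.56 for C9-C3. C5-O8 has made 54% of its change in bond order, and C9-O8 has made 48% of its change in bond order. On average the two forming and breaking bonds stand at 51% of their change in bond order. As for the look of the saddle point, the blind forecast that the transition state would be late does not hold: the saddle point is central.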